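The forecaster had the drawn structures, the list of bonds that change, the level and the medium, and it had no number from the calculation. The step on the page is `C=[CH:6][CH:2](N)[CH2:3][CH2:5][NH:7]O>>N[CH:2]=[CH2:3].O[N:7]=[CH2:5].C=[CH2:6]`.

In plain words, one open chain comes apart into three molecules: `[CH2:3]=[CH:2]N`, `[CH2:5]=[N:7]O` and `C=[CH2:6]`. The chain carries an amino group and a vinyl group on C2, and it runs through C3 and C5 to N7, which bears a hydroxyl group and H7. The vinyl group is joined to C2 through C6. Comparing the two sides, N7-H7 breaks and C6-H7 forms, so the hydrogen moves from nitrogen to the vinyl carbon. C5-C3 breaks and C2-C6 breaks, which frees the three fragments. C5-N7 rises to a double bond and C2-C3 rises to a double bond.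

The forecaster pictured one concerted shift around a ring of six atoms. The forecaster reasoned that the amino group on C2 and the hydroxyl group on N7 should help the new double bonds along. It argued that two carbon-carbon single bonds would still have to break in the same step. It reasoned that no new bond between heavy atoms would pay for that loss. That should be costly, and the forecaster expected a barrier above those of steps that lose only one carbon-carbon bond. The forecaster reasoned that C5-C3 and C2-C6 would both have to stretch before the new double bonds could pay anything back. It expected C2-C6 to stretch a little further than C5-C3 on the mistaken premise that the vinyl carbon C6 would let go of it readily; a bond to a vinyl carbon is normally stronger than one between saturated carbons. The forecaster expected the hydrogen to be about midway between N7 and C6 at the transition state. It expected the whole saddle point to sit central between reactant and products.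

Now the height of the climb, with the terms set out once. Barriers are counted from the minimum at the reactant end of the path; unless something else is named they are given in electronic energy, in the gas phase, at B3LYP-D3(BJ)/def2-SVP. Between the two ends of the step stands a reaction energy in electronic energy between the minima at the two ends of the path at B3LYP-D3(BJ)/def2-SVP in the gas phase that comes to 24.9 kcal/mol. Taking the energy again on the same structures gives an 81.5 kcal/mol barrier in electronic energy above the minimum at the reactant end of the path at M06-2X/def2-TZVP//B3LYP-D3(BJ)/def2-SVP in the gas phase. A further method on those structures comes to an 81.6 kcal/mol barrier in electronic energy above the minimum at the reactant end of the path at ωB97M-V/def2-TZVP//B3LYP-D3(BJ)/def2-SVP in the gas phase. The method that optimised the structures gives a 70.1 kcal/mol barrier in electronic energy above the minimum at the reactant end of the path at B3LYP-D3(BJ)/def2-SVP in the gas phase. The blind forecast of 48.0 kcal/mol for the barrier in electronic energy above the minimum at the reactant end of the path at B3LYP-D3(BJ)/def2-SVP in the gas phase was 22.1 kcal/mol too low.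

Between reactant and product, the path has a single stage, and the saddle point has a single imaginary frequency of 512i cm-1.

Now the geometry at that saddle point. For one carbon-carbon bond the optimised structures have C5-C3 at 1.54 Å at the reactant end of the path and C5-C3 at 1.63 Å at the transition state. The forecast of 2.05 Å for C5-C3 was 0.42 Å too long. The other carbon-carbon bond shows C2-C6 at 1.52 Å at the reactant end of the path and C2-C6 at 2.21 Å at the transition state. The forecast of 2.15 Å for C2-C6 was 0.06 Å too short, which counts as a hit. On the nitrogen side, the hydrogen starts with N7-H7 at 1.02 Å at the reactant end of the path and reaches N7-H7 at 1.60 Å at the transition state. On the carbon side, the saddle point has C6-H7 at 1.20 Å, and the product has C6-H7 at 1.09 Å at the product end of the path. At the saddle point the hydrogen thus lies further towards C6 than the roughly midway position that was forecast.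

Lengths tell a chemist where the atoms sit, and bond orders tell how much of each bond is still there. The charges are IAO charges and the bond orders are of Wiberg's kind, in the IAO basis. The two carbon-carbon bonds stand as C5-C3 with a bond order of 0.86 at the transition state and C2-C6 with a bond order of 0.30. The hydrogen in transit has N7-H7 with a bond order of 0.25 and C6-H7 with a bond order of 0.67. The two double bonds in the making show C5-N7 with a bond order of 1.16 and C2-C3 with a bond order of 1.11.

The atoms at both ends of the hydrogen transfer can be followed by their charges. The nitrogen carries -0.24 e on N7 at the reactant end of the path and -0.31 e on N7 at the transition state. The vinyl carbon that receives the hydrogen carries -0.14 e on C6 at the reactant end of the path and -0.29 e on C6 at the transition state. The hydrogen itself carries 0.24 e on H7 at the reactant end of the path and 0.17 e on H7 at the transition state.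

What moves in the motion across the saddle point? N7-H7 makes up 44% of the stretching of the four forming and breaking bonds in the imaginary mode, and C2-C6 makes up 33% of the stretching of the four forming and breaking bonds in the imaginary mode. In that same motion, C6-H7 makes up 20% of the stretching of the four forming and breaking bonds in the imaginary mode, and C5-C3 makes up 3% of the stretching of the four forming and breaking bonds in the imaginary mode.

How far has each bond come? C5-C3 has covered 14% of the way to its product bond order at the transition state. C2-C6 has covered 70% of the way to its product bond order. C6-H7 has covered 70% of the way to its product bond order. N7-H7 has covered 72% of the way to its product bond order. Reading the bonds against one another, along the path C5-C3 lags behind C2-C6. For the hydrogen, along the path N7-H7 and C6-H7 change together. On average the four forming and breaking bonds stand at 56% of their change in bond order at the transition state. The blind forecast that the transition state would be central holds: the saddle point is central.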